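Take the structures as drawn: `CC(C)(C)c1cc(c([c:1]c1OC)N(C(=O)C)C[CH:4]=[CH2:6])N1CCC(NC1=O)=O>>CC(C)(c1cc(c2[c:1](c1OC)[CH2:6][CH:4]CN2C(=O)C)N1C(=O)NC(=O)CC1)C`. C1 carries the unpaired electron and sits on the arene ring between the carbon bearing the methoxy group and the carbon bearing the acetylated nitrogen. That nitrogen also holds the allyl group, whose double bond joins C4 to the terminal carbon C6. The next ring carbon bears a dihydrouracil ring. The drawing shows an attack of an aryl radical on an allyl group that makes a six-membered ring. C6-C1 forms and C6-C4 falls to a single bond; in the product the unpaired electron stands on C4.

What can be said from the drawing alone? One would expect a very reactive radical. The forecaster reasoned that its unpaired electron occupied an in-plane orbital of high s character. It reasoned that a strong new carbon-carbon sigma bond would make the step strongly exothermic, and that attack at the unsubstituted terminal carbon would be easy. The forecaster reasoned that the tether would add some cost, since the allyl arm would have to twist to bring C6 into the plane of the radical orbital. The barrier should therefore stand somewhat above that of an intermolecular aryl addition. The forecaster expected the forming bond to be long at the transition state, and it reasoned that the tether would tighten it slightly.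

How far apart are the two carbons at that point? The saddle point shows a C6-C1 separation of 2.26 Å at the saddle point, beside C6-C4 of length 1.35 Å at the saddle point. The guess of 2.31 Å for C6-C1 proved 0.05 Å too long. For comparison, the reactant has C6-C4 of length 1.32 Å at the path's start. The product has C6-C1 measuring 1.51 Å at the end of the path and a C6-C4 distance of 1.49 Å at the product end of the path.

What does reaching that geometry cost? Numbers mean gas-phase electronic energy, measured from the minimum on the reactant side. Behind the energies and geometries stands the neural network potential OrbMol v2. The calculation returns a 7.2 kcal/mol barrier. The blind guess of 8.0 kcal/mol for the barrier lay 0.8 kcal/mol too high. And the energy balance of the step? The closure has a reaction energy that comes to -34.5 kcal/mol between the path's two minima. The path was traced from one initial conformer. The potential mimics ωB97M-V in def2-TZVPD.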